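`C[C:7]1(C)[C:6](=O)[O:3][C@H:1]1c1cccc(C(F)(F)F)c1`

C1 of `C[C:7]1(C)[C:6](=O)[O:3][C@H:1]1c1cccc(C(F)(F)F)c1` bears one hydrogen and an aryl ring, a phenyl ring with a trifluoromethyl group in the meta position, and it is a stereocentre. Its neighbour C7 bears two methyl groups and no hydrogen. C6 is a carbonyl carbon: it carries a doubly bonded oxygen outside the ring, unlabelled in the drawing, and a single bond to the ring oxygen O3. The four-membered ring consists of C1, O3, C6 and C7, joined in that order, and the ester linkage lies within it. The reaction as drawn is `C[C:7]1(C)[C:6](=O)[O:3][C@H:1]1c1cccc(C(F)(F)F)c1>>C[C:7](C)=[CH:1]c1cccc(C(F)(F)F)c1.O=[C:6]=[O:3]`. The step drawn here, read from left to right, is a loss of carbon dioxide from a beta-lactone ([2+2] cycloreversion to an alkene). One molecule is the reactant and two are the products. Two ring bonds break, C7-C6 and C1-O3, and these stand opposite each other in the ring. The other two ring bonds remain and change their order: C7-C1 rises to a double bond, and O3-C6 rises to a double bond. The ring is gone in both products. In the alkene `C[C:7](C)=[CH:1]c1cccc(C(F)(F)F)c1`, C1 now bears its hydrogen and the aryl ring on one end of the new double bond, and C7 bears the two methyl groups on the other end. With two identical groups on C7, this alkene has no cis-trans isomers. In carbon dioxide `O=[C:6]=[O:3]`, C6 bears two double bonds to oxygen, one of them to O3. The aryl ring, its trifluoromethyl group and the two methyl groups take part in no bond change. Electronic energies in the gas phase, barriers from the reactant at its lowest located minimum; both levels on geometries from B3LYP-D3(BJ)/def2-SVP. This step's barrier is 45.5 kcal/mol at M06-2X/def2-TZVP and 45.0 kcal/mol at ωB97M-V/def2-TZVP: it moves by -0.5 kcal/mol. Eight of ten of the 167 steps of its class computed alike show a move between -1.2 kcal/mol and 0.0 kcal/mol, with a median of -0.6 kcal/mol: this step lies inside that span. Add the class's median to a barrier at M06-2X/def2-TZVP: in eight of ten or more of these steps the sum lay within 0.6 kcal/mol of the barrier at ωB97M-V/def2-TZVP; on a next step of the class allow for as much. For this step too the sum came within the allowance: 44.9 kcal/mol, 0.1 kcal/mol from its barrier at ωB97M-V/def2-TZVP; with nothing added the two barriers lie 0.5 kcal/mol apart; this step is one of the 167 steps counted.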